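The forecaster judged the five-membered ring to be the place to look. The step as drawn is `C[n:2]1[n:9][c:8](-c2cccc(C#N)c2)[o:7][c:5]1=O>>C[N-:2][N+:9]#[C:8]c1cccc(C#N)c1.O=[C:5]=[O:7]`. As drawn, from left to right, this step is a loss of carbon dioxide from a 1,3,4-oxadiazol-2(3H)-one to a nitrile imine. The ring is made of N2, N9, C8, O7 and C5. A methyl group sits on N2, a carbonyl oxygen sits on C5, and C8 bears an aryl ring with a cyano group. C8-O7 and N2-C5 break. O7 stays on C5, and with the carbonyl oxygen these atoms leave as carbon dioxide. N2, N9 and C8 stay joined in a chain, with a formal negative charge on N2 and a formal positive charge on N9.

The forecaster reasoned that the two ring bonds would break in one move and that the carbon dioxide unit would pull on both as it straightened. The forecaster argued that the aryl ring on C8 should support the character building at that carbon, so C8-O7 should stretch farthest. The forecaster reasoned that N2 would take on the negative charge of the dipole only once N2-C5 was gone, so that bond should stretch less. From the structures, both bonds should be well stretched at the transition state, with the carbon-oxygen bond the longer of the two. The forecaster reasoned that the costly dipole should place the transition state fairly far along. The forecaster judged that it would still be central, since the carbon dioxide fragment should remain noticeably bent. The forecaster expected the disrupted ring and the new dipole to demand a great deal of energy, with carbon dioxide and the aryl conjugation as the only compensation. The forecaster argued that thermal steps of this kind would need strong heating, and that this should point to its figure for the barrier.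

The calculation locates the saddle point, with a single imaginary frequency of 231i cm-1. Take the carbon-oxygen bond. The optimised ring has C8-O7 at 1.36 Å at the reactant end of the path, and the saddle point has C8-O7 at 2.46 Å at the transition state. The forecast of 2.00 Å for C8-O7 is 0.46 Å shorter than the calculated value. For the other breaking bond, the ring has N2-C5 at 1.38 Å at the reactant end of the path, and the saddle point has N2-C5 at 1.67 Å at the transition state. On this second distance, the forecast of 1.88 Å for N2-C5 is 0.21 Å longer than the calculated value.

How far has each bond come? Here by bond order is meant the Wiberg bond order in the IAO basis, by charge the IAO charge, at B3LYP-D3(BJ)/def2-SVP. The saddle point shows C8-O7 with a bond order of 0.12 at the transition state and N2-C5 with a bond order of 0.60. Its remaining ring bonds appear as C8-N9 with a bond order of 2.21, C5-O7 with a bond order of 1.58 and N9-N2 with a bond order of 1.28. Put as progress, C8-O7 stands at 89% of its change in bond order, and N2-C5 stands at 48% of its change in bond order. The two breaking bonds have made 68% of their change in bond order on average, with a synchronicity of 0.70 at the transition state. The blind forecast that the transition state would be central does not hold: the transition state is late. The path runs in one stage, and along the path C8-O7 changes before N2-C5. In the motion across the saddle point, C8-O7 makes up 70% of the stretching of the two breaking bonds in the imaginary mode, and N2-C5 makes up 30% of the stretching of the two breaking bonds in the imaginary mode. The ring oxygen is the atom to watch for charge, with O7 with a charge of -0.31 e at the reactant end of the path and O7 with a charge of -0.53 e at the transition state.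

Energy comes last. Energies are given in electronic energy at ωB97M-V/def2-TZVP//B3LYP-D3(BJ)/def2-SVP in the gas phase, unless something else is named, and a barrier is counted from the minimum at the reactant end of the path. The balance of the whole step is a reaction energy in electronic energy between the minima at the two ends of the path at ωB97M-V/def2-TZVP//B3LYP-D3(BJ)/def2-SVP in the gas phase that comes to 49.0 kcal/mol. The climb to the saddle point comes out as a 62.5 kcal/mol barrier in electronic energy above the minimum at the reactant end of the path at ωB97M-V/def2-TZVP//B3LYP-D3(BJ)/def2-SVP in the gas phase. The blind forecast of 40.0 kcal/mol for the barrier in electronic energy above the minimum at the reactant end of the path at ωB97M-V/def2-TZVP//B3LYP-D3(BJ)/def2-SVP in the gas phase lies 22.5 kcal/mol under the calculated value.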